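Notes on this one, for later. The forecaster could see the structures, the bonds that change, the level and the medium; it could see no number of the calculation. The step as drawn: `C/C(c1c(oc(c[c:5]1[O-:9])C)=O)=N\Nc1scc(-c2ccccc2)n1.O=C(NC)[CH2:8][Cl:1]>>C(/C)(c1c(=O)oc(C)c[c:5]1[O:9][CH2:8]C(=O)NC)=N/Nc1scc(n1)-c1ccccc1.[Cl-:1]`. The drawing shows an SN2 attack on an alkyl halide by an aryloxide. The anion is the substrate, and the other reactant is the chloroacetamide. In the drawing the negative charge sits on O9, which is bonded to C5 of the six-membered ring. C8 is the methylene carbon, bonded to Cl1 and to the amide carbonyl carbon. O9-C8 forms and C8-Cl1 breaks. What barrier and what lengths at the saddle point can be reasoned from that alone?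

The forecaster reasoned that O9 was a poor nucleophile because its charge was spread over the pyranone ring, the lactone carbonyl and the hydrazone side chain. It thought that handing charge to the small chloride would gain little, so the transition state should be fairly late. The forecaster argued that the neighbouring amide carbonyl would help at C8. The forecaster reasoned that ion-dipole attraction would keep the electronic energy of the transition state near that of the separated partners, and that joining two species would then cost free energy. The forecaster judged that these two terms would set the barrier. The forecaster expected C8-Cl1 to be well stretched at the transition state. It expected O9-C8 to be shorter than with a stronger nucleophile because the weakly basic O9 would have to come close for chloride to leave.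

Next, the calculation. Behind geometries and energies stands OrbMol v2, a neural network potential. Values are gas-phase free energy (298 K, 1 atm, Grimme's treatment of low modes), counted from the isolated molecules, save where noted. For the climb itself, the calculation shows a 22.8 kcal/mol barrier. The blind forecast of 18.0 kcal/mol for the barrier was 4.8 kcal/mol too low. The step as a whole carries a reaction energy of 15.9 kcal/mol, between the separate, relaxed molecules of both sides. A single starting conformer underlies the barrier.

Now, how far each bond has changed at the transition state. GFN2-xTB provided both the charges and the Wiberg bond orders. The saddle point shows a bond order of 0.41 for O9-C8 in the transition structure and a bond order of 0.40 for C8-Cl1, beside a bond order of 1.32 for C5-O9. And the charge on each partner? The substrate has given up charge at the saddle point, and the chloroacetamide has taken up charge at the transition state.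

Last come the lengths. In the product the computation gives an O9-C8 distance of 1.43 Å at the end of the path, and the optimised transition state has O9-C8 at 1.92 Å at the transition state. The forecast of 1.93 Å for O9-C8 came out 0.01 Å too long. For the bond that breaks, the reactant has C8-Cl1 of length 1.78 Å at the reactant end and the transition state has C8-Cl1 measuring 2.33 Å at the saddle point. The forecast of 2.22 Å for C8-Cl1 turned out 0.11 Å too short. The potential imitates ωB97M-V/def2-TZVPD. The uphill reaction energy belongs to the gas phase, where nothing solvates the small halide ion; in a polar solvent such an alkylation as a rule runs downhill.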